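Let me set out what the forecaster could see. It had the two structures, the bonds that change, the level and the medium. It had no number of the calculation.

I start from the same place. The reactant is `C#C[C@H](OC=C)OC(C)C`, with labels `CC(C)O[C@H:3]([C:4]#[CH:8])[O:2][CH:1]=[CH2:7]`. The product is `CC(C)O[CH:3]=[C:4]=[CH:8][CH2:7][CH:1]=[O:2]`. C3 carries three things that matter: the isopropoxy oxygen, the alkyne carbon C4, and O2. O2 is joined to the vinyl group, C1 and C7. I read the changes off the drawing. C7-C8 forms. O2-C3 breaks. C1-O2 rises to a double bond, and the aldehyde appears at C1. C3-C4 rises to a double bond. C7-C1 drops to a single bond. The triple bond between C4 and C8 becomes the other double bond of the allene. The reacting atoms make a ring of six atoms at the transition state.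

Now the forecast. The forecaster pictured one cyclic shift of electrons around that ring. The forecaster reasoned that positive character would gather at C3 as its bond to O2 stretched. It thought the lone pair of the remaining ether oxygen would stabilise that carbon. The forecaster concluded that the breaking bond should therefore be stretched further than usual, and that the barrier should come down relative to the unsubstituted parent. For the forming bond it expected a distance typical of cyclic shifts of this kind. The forecaster judged that bond breaking and bond making would both stand near the middle of their change, so it expected a central transition state.

Now I turn to the calculation.

Geometry comes before anything else. I take the forming bond. The optimised saddle point has C7-C8 measuring 2.39 Å at the transition state. The forecast of 2.20 Å for C7-C8 was 0.19 Å too short. For scale, the path ends with C7-C8 measuring 1.52 Å at the product end of the path.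

Next, the breaking bond. It starts as O2-C3 measuring 1.42 Å at the reactant end of the path. At the saddle point I find O2-C3 measuring 1.90 Å at the transition state. On this length, the forecast of 2.10 Å for O2-C3 was 0.20 Å too long.

The saddle point itself carries a single imaginary frequency of 400i cm-1.

Now the energy. I need a convention before I quote one: the level is ωB97M-V/def2-TZVP//B3LYP-D3(BJ)/def2-SVP in the gas phase and the energies are given in free energy (harmonic, 1 M), unless something else is named; a barrier is counted from the reactant at its lowest located minimum. The climb comes out as a barrier of 29.1 kcal/mol in free energy (harmonic, 1 M) above the reactant at its lowest located minimum at ωB97M-V/def2-TZVP//B3LYP-D3(BJ)/def2-SVP in the gas phase. The blind forecast of 26.0 kcal/mol for the barrier in free energy (harmonic, 1 M) above the reactant at its lowest located minimum at ωB97M-V/def2-TZVP//B3LYP-D3(BJ)/def2-SVP in the gas phase was 3.1 kcal/mol too low. The other side of the step is a -21.1 kcal/mol reaction energy in free energy (harmonic, 1 M) between the separate, relaxed molecules of the two sides at ωB97M-V/def2-TZVP//B3LYP-D3(BJ)/def2-SVP in the gas phase.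

One question is left. How far have the two bonds come at the top? I fix the terms once: the bond orders are of Wiberg's kind, in the IAO basis and the charges are IAO charges, at B3LYP-D3(BJ)/def2-SVP. The computed structure has C7-C8 with a bond order of 0.24 at the transition state and O2-C3 with a bond order of 0.41. In terms of progress, C7-C8 has covered 24% of the way to its product bond order, and O2-C3 has covered 55% of the way to its product bond order. I also note that on average the two forming and breaking bonds stand at 40% of their change in bond order. As to where the saddle point lies, the blind forecast that the transition state would be central does not hold: the saddle point is early.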